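All the forecaster could see was the drawing of the two molecules and the list of bonds that change. It could see no number from the calculation, neither a length nor an energy. The drawing is this: `C[S:7]CC1CC1.C=CC[CH2:6][Cl:8]>>C=CC[CH2:6][S@@+:7](C)CC1CC1.[Cl-:8]`. As drawn, from left to right, this step is a bimolecular alkylation of a sulfide by an alkyl halide to a sulfonium salt. Partner A is `C[S:7]CC1CC1`, which bears S7, and partner B is `C=CC[CH2:6][Cl:8]`, which bears C6 and Cl8.

Start with what the drawing itself says. Partner A has a neutral sulfur, S7, with two carbon neighbours: a methyl group on one side, and on the other a methylene that leads to a three-membered ring. Partner B is a chain of four carbons with a double bond at one end and chlorine at the other. C6 is the methylene that bears Cl8, and one further methylene links it to the double bond. In this step S7-C6 forms and C6-Cl8 breaks. The product has a positively charged sulfur with three carbon groups on it, next to a free chloride ion. The three-membered ring and the double bond come through the step as drawn.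

The forecaster reasoned that sulfur should come in at C6 from the back side and push the chloride out. It thought the sulfur a decent nucleophile. The forecaster argued that neither group on sulfur would stand in the way of its lone pairs. It reasoned that the double bond sat too far from C6 to offer any help, so C6 should act like an ordinary primary chloride. Chloride was thought to be a fair leaving group and nothing better. The forecaster judged that the open carbon and the decent sulfur would push the barrier one way, while the leaving group and the lack of activation would push it the other. The forecaster concluded with one figure for the barrier above the complex of the two partners. For the geometry, a reader of the forecast would look for a guessed length for each of the two changing bonds at the transition state. The forecaster expected the two changes in bond length to be roughly balanced, so the transition state should be central.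

With the forecast laid out, the results can come one at a time, beginning with the energy. As to the convention, unless something else is named, an energy here is a free energy (low modes after Grimme, 1 atm) at PBE0-D3(BJ)/def2-TZVP on geometries from B3LYP-D3(BJ)/ma-def2-SVP (with p functions on hydrogen) in a conductor-like polarizable continuum model of acetonitrile, and a barrier is counted from the complex of the two partners; the geometries were optimised in that medium too. For sulfur to reach C6 and send chloride off, the calculation gives a 21.0 kcal/mol barrier in free energy (low modes after Grimme, 1 atm) above the complex of the two partners at PBE0-D3(BJ)/def2-TZVP//B3LYP-D3(BJ)/ma-def2-SVP (with p functions on hydrogen) in a conductor-like polarizable continuum model of acetonitrile. The blind forecast of 24.0 kcal/mol for the barrier in free energy (low modes after Grimme, 1 atm) above the complex of the two partners at PBE0-D3(BJ)/def2-TZVP//B3LYP-D3(BJ)/ma-def2-SVP (with p functions on hydrogen) in a conductor-like polarizable continuum model of acetonitrile came out 3.0 kcal/mol too high. The step as a whole carries a reaction energy in free energy (low modes after Grimme, 1 atm) between the minima at the two ends of the path at PBE0-D3(BJ)/def2-TZVP//B3LYP-D3(BJ)/ma-def2-SVP (with p functions on hydrogen) in a conductor-like polarizable continuum model of acetonitrile that comes to -5.8 kcal/mol.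

The geometry is the next question. Along the path the bonds change in one stage. Take the bond that breaks. Partner B has C6-Cl8 measuring 1.84 Å at the reactant end of the path, and the optimised structure of the saddle region has C6-Cl8 measuring 2.40 Å at the transition state. The forecast of 2.32 Å for C6-Cl8 came out 0.08 Å too short, which counts as a hit. Then comes the bond that forms. The sulfonium ion has S7-C6 measuring 1.84 Å at the product end of the path, while the transition state has S7-C6 measuring 2.55 Å at the transition state. The forecast of 2.38 Å for S7-C6 came out 0.17 Å too short.

Two questions remain: where the electrons have gone, and what the transition state looks like. The bond orders are of Wiberg's kind, in the IAO basis and the charges are IAO charges, at B3LYP-D3(BJ)/ma-def2-SVP (with p functions on hydrogen). Sulfur, the atom that attacks, has 0.02 e on S7 at the reactant end of the path and 0.23 e on S7 at the transition state. The carbon under attack has -0.19 e on C6 at the reactant end of the path and -0.09 e on C6 at the transition state. The chlorine has -0.19 e on Cl8 at the reactant end of the path and -0.66 e on Cl8 at the transition state. Between the two molecules, partner A has given up 0.28 e of charge at the transition state, and partner B has taken up 0.28 e of charge at the transition state.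

Now the bonds themselves. The transition state has a bond order of 0.36 for S7-C6 at the transition state and a bond order of 0.43 for C6-Cl8. Counted between the two ends of the path, S7-C6 has made 37% of its change in bond order, and C6-Cl8 has made 55% of its change in bond order. On average the two forming and breaking bonds stand at 46% of their change in bond order. The blind forecast that the transition state would be central holds: the saddle point is central.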